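The forecaster thought first of a five-membered ring being torn into a three-membered ring and a small fragment. The reactant is `O=C1NC(=O)C(O)N1`, with labels `O=[C:1]1N[CH:7](O)[C:5](=O)[NH:8]1`. The products are `O=[C:1]1N[CH:7]1O` and `[NH:8]=[C:5]=O`. Read off the drawings, C7 carries the hydroxyl group and is bonded to C5 in the reactant. C7-C5 breaks, N8-C1 breaks, and C7-C1 forms, so a three-membered ring closes while C5 and N8 go off as one small molecule. The four reacting atoms C1, C7, C5 and N8 make up a ring of four at the saddle point.

The forecaster reasoned that two costs would weigh on this step. It reasoned that an amide bond would have to be given up, and that a tight small ring holding a carbonyl group would have to be built. The forecaster judged that the hydroxyl group and the ring nitrogen could help somewhat, but that neither would make up for these costs. The forecaster held that the stability of the departing fragment would be the only driving force, and that it would not bring the products below the reactant. From that it expected a transition state looking like the products in geometry and energy. It expected C7-C1 to be a good part formed there, and it expected C7-C5 to be stretched. The barrier was expected to be very high for a ring opening of this kind.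

What does the saddle point look like? The geometry has C7-C1 at 1.72 Å and C7-C5 at 2.49 Å and N8-C1 at 1.61 Å at the transition state. Put side by side, C7-C1 at the transition state, 1.72 Å, is shorter than C7-C5, 2.49 Å. For what follows, bond orders are Wiberg bond orders in the IAO basis and charges are IAO charges, at B3LYP-D3(BJ)/def2-SVP on the data set's geometries. The new ring bond shows a C7-C1 bond order of 0.56 at the transition state, and the bond to the departing carbon shows a C7-C5 bond order of 0.12. The amide bond keeps an N8-C1 bond order of 0.62. On how far each has come: C7-C5 stands at 87% of its change in bond order, and C7-C1 stands at 64% of its change in bond order. For the amide bond, N8-C1 stands at 39% of its change in bond order. Over the set, on average the three forming and breaking bonds stand at 63% of their change in bond order. Inside the departing fragment the calculation gives an N8-C5 bond order of 1.54.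

Now the energies, and here energies are given in electronic energy at B3LYP-D3/TZVP in the gas phase, unless something else is named, and a barrier is counted from the reactant as the data set optimised it on its own. The energies are the RGD1 data set's own, at B3LYP-D3/TZVP; the set assigned the saddle point to this reaction with a trained classifier and reports no path followed from it at a DFT level; bond orders and charges are ours, at B3LYP-D3(BJ)/def2-SVP on the data set's geometries. The calculation gives a barrier of 108.3 kcal/mol in electronic energy at B3LYP-D3/TZVP in the gas phase (above the reactant as the data set optimised it on its own). Between the two sides it gives a reaction energy of 62.5 kcal/mol in electronic energy at B3LYP-D3/TZVP in the gas phase (between the molecules of the two sides, each as the data set optimised it on its own). For the way back it gives a 45.8 kcal/mol reverse barrier in electronic energy at B3LYP-D3/TZVP in the gas phase (above the separate products, each as the data set optimised it on its own).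

That leaves the guesses, one at a time. On the position of the saddle point: the blind forecast that the transition state would be late holds: the transition state is late. On the new ring bond: the blind forecast of 2.05 Å for C7-C1 at the transition state came out 0.33 Å too long. On the bond between C7 and the departing carbon: the forecast of 2.10 Å for C7-C5 came out 0.39 Å too short. On the height of the climb: the blind forecast of 68.0 kcal/mol for the barrier in electronic energy at B3LYP-D3/TZVP in the gas phase (above the reactant as the data set optimised it on its own) came out 40.3 kcal/mol too low.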